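`N#C/[CH:1]=[CH:8]/[CH:3]=[CH2:5].C/[CH:6]=[CH:7]/[N+](=O)[O-]`

The bonds change within a ring of six atoms, C5, C3, C8, C1, C6 and C7, at an endo transition state in both reactions. The diene `N#C/[CH:1]=[CH:8]/[CH:3]=[CH2:5]` is common to the pair and supplies C5, C3, C8 and C1. Its partner supplies C6 and C7, and it is either `C/[CH:6]=[CH:7]/[N+](=O)[O-]` or `C/[CH:6]=[CH:7]/C#N`. As drawn, C5-C7 forms and C1-C6 forms, C3-C8 rises to a double bond, and each of C5-C3, C8-C1 and C7-C6 drops to a single bond.

The one change is the group on C7, a nitro group in one member and a cyano group in the other. It stands directly on an atom that acquires a new bond, and one atom away from C6, which acquires the other; the methyl group on C6 and the cyano group on C1 are untouched. What does this exchange do to the barrier? Which of the two new bonds has come further at each saddle point, and what charge does C7 carry there?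

On conventions, what follows is electronic energy at ωB97M-V/def2-TZVP on geometries from B3LYP-D3(BJ)/def2-SVP in the gas phase wherever nothing else is named, with each barrier counted from the separated molecules. For the pair, from the nitro member to the cyano member the barrier in electronic energy above the separated molecules at ωB97M-V/def2-TZVP//B3LYP-D3(BJ)/def2-SVP in the gas phase goes up by 3.6 kcal/mol, from 18.1 kcal/mol to 21.7 kcal/mol.

The transition states come next, and for them by bond order is meant the Wiberg bond order in the IAO basis, by charge the IAO charge, at B3LYP-D3(BJ)/def2-SVP. The bond to ask about at the outset is C5-C7, whose one end bears the varied group, set against C1-C6. In the optimised structures, C5-C7 and C1-C6 are about equally far along at the transition state of the nitro member, and at the transition state of the cyano member, C5-C7 and C1-C6 are about equally far along. As to the place of the saddle point on the path, the transition state is early in both members. Across the remaining descriptors, the two members are about the same in the share of its change in bond order that C5-C7 has made, the share of its change in bond order that C1-C6 has made, the charge on C5, the charge on C1 and the charge on C6, all at the transition state.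

The atom left out of that set is C7 itself. There the charge on C7 at the transition state of the cyano member, -0.18 e, is more negative than that at the transition state of the nitro member, -0.11 e.

Where does the step end? Between reactants and the cyclohexene products `C[C@H]1[C@H](C#N)C=CC[C@@H]1[N+](=O)[O-]` and `C[C@H]1[C@H](C#N)CC=C[C@@H]1C#N`, the reaction energy in electronic energy between the separate, relaxed molecules of the two sides at ωB97M-V/def2-TZVP//B3LYP-D3(BJ)/def2-SVP in the gas phase for the cyano member, -42.2 kcal/mol, is higher than that for the nitro member, -45.1 kcal/mol.

A last point concerns the barriers evaluated with the method of the geometries themselves, where the barrier in electronic energy above the separated molecules at B3LYP-D3(BJ)/def2-SVP in the gas phase for the cyano member, 16.3 kcal/mol, is higher than that for the nitro member, 11.8 kcal/mol.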